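Two groups sit on the ring of the reactant `C[n:7]1[n:9][n:8][c:6](-c2ccccc2-c2ccccc2Cl)[n:4]1`: a methyl group on N7 and, on C6, a phenyl ring that carries a further, chlorine-bearing aryl ring on the carbon next to the point of attachment. The ring itself has five members, four nitrogens and one carbon. N4 and N8 flank C6, N4 and N9 flank N7, and N9 is bonded to N8. None of N4, N8 and N9 bears a substituent, and the chlorine stands on the outer aryl ring, remote in the drawing from every ring atom.

The reaction as drawn is `C[n:7]1[n:9][n:8][c:6](-c2ccccc2-c2ccccc2Cl)[n:4]1>>C[N-:7][N+:4]#[C:6]c1ccccc1-c1ccccc1Cl.[N:9]#[N:8]`. As drawn, from left to right, this step is a loss of dinitrogen from a 2,5-disubstituted tetrazole to a nitrile imine.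

Two bonds break as drawn, C6-N8 and N7-N9, one on each side of the pair N9 and N8. That pair stays bonded and ends as the triple bond of dinitrogen. What remains of the ring is the row of C6, N4 and N7, drawn with a triple bond between C6 and N4, a formal positive charge on N4 and a formal negative charge on N7. The aryl substituent stays on C6 and the methyl group stays on N7. C6 thus goes from two nitrogen neighbours to one, and no pair of atoms that stood apart in the reactant is joined in the products.

What remains open is how the energy runs along the path and where on it the transition state stands. Energies are given in electronic energy at B3LYP-D3(BJ)/def2-SVP in the gas phase, unless something else is named, and a barrier is counted from the minimum at the reactant end of the path, and the bond orders are of Wiberg's kind, in the IAO basis.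

Attention goes to the ring atoms C6, N8, N7 and N9, where at 25% of the stretch of the path in which the bonds change the electronic energy at B3LYP-D3(BJ)/def2-SVP in the gas phase is 28.6 kcal/mol above the minimum at the reactant end of the path, with C6-N8 at 1.42 Å (bond order 1.11), N7-N9 at 1.81 Å (0.75).

Where does the transition state lie? The transition state comes at 55% of the stretch of the path in which the bonds change. What do the two breaking bonds, C6-N8 and N7-N9, look like there? At 55% of the stretch of the path in which the bonds change the electronic energy at B3LYP-D3(BJ)/def2-SVP in the gas phase is 42.0 kcal/mol above the minimum at the reactant end of the path, with C6-N8 at 1.81 Å (bond order 0.52), N7-N9 at 2.14 Å (0.34).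

How high is the barrier? The step carries a barrier of 42.0 kcal/mol in electronic energy above the minimum at the reactant end of the path at B3LYP-D3(BJ)/def2-SVP in the gas phase. The same saddle point carries a barrier of 50.3 kcal/mol in electronic energy above the minimum at the reactant end of the path at ωB97M-V/def2-TZVP//B3LYP-D3(BJ)/def2-SVP in the gas phase.

How far have the bonds come at the transition state? Judged by how far the bond changes have come at the transition state, 68% on average (under 40% early, over 60% late), the transition state is late; the per cent of the stretch says where it lies on the way, which is another measure. Along the path the bonds change in one stage.

The atoms to look at next are N8 and N9, the pair that leaves as dinitrogen, with their former partners C6 and N7; at 98% of the stretch of the path in which the bonds change the electronic energy at B3LYP-D3(BJ)/def2-SVP in the gas phase is 29.3 kcal/mol above the minimum at the reactant end of the path, with C6-N8 at 2.39 Å (bond order 0.09), N7-N9 at 2.55 Å (0.08). At 98% of that stretch the path is not yet at its end: the energy there lies 8.1 kcal/mol above the minimum at the product end of the path. The reaction carries a reaction energy of 21.2 kcal/mol in electronic energy between the minima at the two ends of the path at B3LYP-D3(BJ)/def2-SVP in the gas phase.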